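`CC(=O)[CH:4]=[N+:2]=[N-:5].CC(C)(C)C[C:7]#[CH:9]`

Notes to self on this diazo compound and its alkyne partner. C4 carries an acetyl group and one hydrogen, N2 sits next to it, and N5 ends the chain; formally N2 has the plus charge and N5 the minus. On the alkyne, C9 is the terminal carbon with its hydrogen, and C7 carries a methylene that leads on to a tert-butyl group.

The reaction as drawn: `CC(=O)[CH:4]=[N+:2]=[N-:5].CC(C)(C)C[C:7]#[CH:9]>>CC(=O)[C@@H:4]1[N:2]=[N:5][C:7](CC(C)(C)C)=[CH:9]1`

The step drawn here, read from left to right, is a 1,3-dipolar cycloaddition of a diazo compound to an alkyne.

Reading the drawing: C4 binds C9 and N5 binds C7, so the two new bonds close a five-membered ring of C4, N2, N5, C7 and C9. C4 goes from three neighbours to four, and keeps both the acetyl group and its hydrogen. C4-N2 drops to a single bond. C9-C7 is triple in the alkyne and double in the ring. C9 keeps its hydrogen and stands between C4 and C7 in the ring, so the two substituents end up on C4 and C7. No hydrogen moves anywhere in the drawing, and the drawn product carries no formal charges.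

Two conventions to fix now. For everything that comes, here the level is B3LYP-D3(BJ)/def2-SVP in the gas phase, energies are told in electronic energy and a barrier is measured from the complex of the two partners, save where something else is named. And by bond order is meant the Wiberg bond order in the IAO basis, by charge the IAO charge.

Where does the transition state lie? 32% of the stretch of the path in which the bonds change lies before the transition state.

The reacting atoms form a ring of five atoms there, and the shape is s-trans: the non-reacting carbonyl group on C4 has its oxygen on the side of its bond to C4 away from the double bond C4-N2.

How much of their way have the two forming bonds come at that point? Early or late is judged here by the bond orders: on average the two forming bonds have come 28% of their way at the transition state (early under 40%, late over 60%), which makes it early; the place on the way, in per cent of the stretch, is a second measure.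

Look at C4-C9 and N5-C7 here: once 32% of the stretch of the path in which the bonds change lies behind, the electronic energy at B3LYP-D3(BJ)/def2-SVP in the gas phase has come to 20.2 kcal/mol above the complex of the two partners; C4-C9 measures 2.19 Å (bond order 0.32), N5-C7 measures 2.28 Å (0.27).

How high is the climb? The calculation puts it at a 20.2 kcal/mol barrier in electronic energy above the complex of the two partners at B3LYP-D3(BJ)/def2-SVP in the gas phase. Right beside it stands a 22.6 kcal/mol barrier in electronic energy above the complex of the two partners at ωB97M-V/def2-TZVP//B3LYP-D3(BJ)/def2-SVP in the gas phase.

The path runs in one stage.

Then back to C4-C9 and N5-C7: once 96% of the stretch of the path in which the bonds change lies behind, the electronic energy at B3LYP-D3(BJ)/def2-SVP in the gas phase has come to 27.9 kcal/mol below the complex of the two partners; C4-C9 measures 1.53 Å (bond order 0.99), N5-C7 measures 1.61 Å (0.95).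

The path goes on beyond the point at 96% of that stretch: the energy there is still 10.7 kcal/mol above the minimum at the product end of the path. The whole step comes to a -38.6 kcal/mol reaction energy in electronic energy between the minima at the two ends of the path at B3LYP-D3(BJ)/def2-SVP in the gas phase.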